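`[BH3-:7][NH3+:4].CC(C)(C)OC[CH:9]=[O:5]`

Question: which bonds change when the borane adduct meets the aldehyde, and how high is the barrier of this step?

Boron B7 carries three hydrogens, among them H7, and a formal negative charge. Its neighbour, nitrogen N4, carries three hydrogens, among them H4, and a formal positive charge, so the two atoms form a charged pair within one neutral molecule. In the aldehyde, carbon C9 is double-bonded to oxygen O5. C9 also carries one hydrogen and a methylene group, and that methylene group leads through an ether oxygen to a tert-butyl group. The reaction as drawn is `[BH3-:7][NH3+:4].CC(C)(C)OC[CH:9]=[O:5]>>[BH2:7][NH2:4].CC(C)(C)OC[CH2:9][OH:5]`.

Reading the two sides against each other, both hydrogens change their partners: H7 moves from B7 to C9, and H4 moves from N4 to O5. Two bonds form, H7-C9 and H4-O5, and two bonds break, B7-H7 and H4-N4. One hydrogen comes from boron and the other from nitrogen, and they arrive at the two atoms of one carbonyl group. C9-O5 drops to a single bond. O5 ends as the oxygen of a hydroxyl group, still bound to C9, and C9 now carries two hydrogens. The ether oxygen and the tert-butyl group stay as they were, so this product is an alcohol. In the other product B7 and N4 remain bound to each other, each carries two hydrogens, and neither bears a formal charge. All of these changes belong to one step, and it has one saddle point.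

Each number in a solvent rests on single points at the gas-phase geometries, in electronic energy at B3LYP-D3(BJ)/def2-SVP, and is set against the gas phase; the barrier is counted from the complex of the two partners; up to 0.5 kcal/mol counts as about the same. The calculation gives this step a barrier of 11.1 kcal/mol in the gas phase. With the conductor-like model, acetonitrile raises the barrier by 1.6 kcal/mol; toluene raises it by 1.0 kcal/mol. With SMD, acetonitrile raises the barrier by 2.8 kcal/mol; toluene raises it by 1.2 kcal/mol. Between the conductor-like model and SMD the barrier differs most for acetonitrile: by 1.2 kcal/mol, SMD's being the higher. By charge is meant the IAO charge. The named atoms are boron B7, nitrogen N4, the carbonyl carbon C9, the carbonyl oxygen O5, H7 on boron and H4 on nitrogen; H7-C9 and H4-O5 form, B7-H7 and H4-N4 break, and C9-O5 drops to a single bond. At the transition state the named atoms bear about as much charge, signs aside, as at the reactant end of the path. In every 100 steps computed alike whose named atoms bear about as much charge, signs aside, at the transition state, acetonitrile in the conductor-like model lowers the barrier in 48, raises it in 17 and leaves it about the same in 35: this step belongs to the 17 with the higher barrier; in SMD acetonitrile raises this step's barrier.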